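Bonds to make and break in `Cl[c:4]1o[cH:6][cH:1][cH:7]1.F[B-](F)(F)/[O+]=C/[CH:2]=[CH:9]/C(F)(F)F>>F[B-](F)(F)/[O+]=C/[C@@H:2]1[C@@H:6]2O[C@@:4](Cl)([CH:7]=[CH:1]2)[C@H:9]1C(F)(F)F`: C4-C9 forms, C6-C2 forms, and nothing is severed outright. The other four labelled bonds change order. C4-C7 drops to a single bond, C1-C6 drops to a single bond, C9-C2 drops to a single bond, and C7-C1 rises to a double bond.

Reading the diene `Cl[c:4]1[cH:7][cH:1][cH:6]o1`: it is a furan, a five-membered ring of four carbons and one oxygen. Chlorine stands on C4, which is bonded to the ring oxygen, and hydrogen stands on C6, the other carbon bonded to that oxygen. As drawn, the two double bonds of the ring are C4-C7 and C1-C6, with C7-C1 as the single bond between them. The ends of this diene are C4 and C6, the two carbons that take new partners.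

The dienophile `F[B-](F)(F)/[O+]=C/[CH:2]=[CH:9]/C(F)(F)F` is an aldehyde whose oxygen is bound to a boron carrying three fluorines, drawn with a formal plus on oxygen and a formal minus on boron. Its carbon-carbon double bond is C9-C2. C2 is attached to the carbonyl carbon, and C9 bears the trifluoromethyl group.

So the pairing is this: chlorine-bearing C4 meets trifluoromethyl-bearing C9, and C6 meets C2. The product `F[B-](F)(F)/[O+]=C/[C@H:2]1[C@H:9](C(F)(F)F)[C@:4]2(Cl)[CH:7]=[CH:1][C@H:6]1O2` is bicyclic, a six-membered carbon ring C2, C6, C1, C7, C4, C9 with the oxygen now bridging C4 and C6. Chlorine stays on C4, with the trifluoromethyl group on the neighbouring C9. The carbonyl carbon hangs from C2, its oxygen still bound to boron, and the formal charges are unchanged. C2, C6, C4 and C9 are stereocentres in the product.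

The transition state is exo, boron anti, with the aldehyde carbonyl group s-trans to the C9-C2 double bond, and there the reacting atoms form a ring of six atoms.

Energies are electronic, at B3LYP-D3(BJ)/def2-SVP; the barrier is counted from the complex of the two partners; each number in a solvent rests on single points at the gas-phase geometries and is set against the gas phase; 0.5 kcal/mol or less counts as about the same. The calculation gives this step a barrier of 15.2 kcal/mol in the gas phase. In acetonitrile the conductor-like model lowers the barrier by 4.4 kcal/mol and SMD lowers it by 4.8 kcal/mol. In toluene the conductor-like model lowers the barrier by 2.4 kcal/mol and SMD lowers it by 2.5 kcal/mol. Acetonitrile leaves the barrier 2.0 kcal/mol below where toluene leaves it, both in the conductor-like model. Charges are IAO charges. The labelled atoms are the furan carbons C4, C7, C1 and C6 and the alkene carbons C2 and C9, and the bonds changing at them are C4-C9, C6-C2, C7-C1, C4-C7, C1-C6 and C9-C2. The labelled atoms bear 0.16 e more charge, whatever its sign, at the transition state than at the reactant end of the path. Of every 100 steps computed alike whose labelled atoms bear over 0.10 e more charge, signs aside, at the transition state, acetonitrile in the conductor-like model lowers the barrier in 64, leaves it about the same in 20 and raises it in 16: this step is one of the 64 with the lower barrier; in SMD acetonitrile lowers this step's barrier.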